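The bonds to be made in `[H]/[N:8]=[CH:2]/[CH:7]=[C:6](N)N>>N[C:6]1(N)[C@H:7]2[NH:8][C@H:2]21` are C6-C2 and C7-N8, while C6-C7 and C2-N8 each drop to a single bond. In this step a carbon-carbon bond forms, a carbon-nitrogen bond forms, a carbon-carbon double bond becomes a single bond and a carbon-nitrogen double bond becomes a single bond; the steps of its class, steps that start from one molecule, taken from a public data set and computed anew, all share this pattern of bonds between the same elements. In the steps of one class the same bonds change and the same ones share an atom; the members have at most 9 non-hydrogen atoms. The reactant is a neutral, open-chain azadiene of six non-hydrogen atoms. Its four-atom backbone runs N8, C2, C7, C6, with a carbon-nitrogen double bond between N8 and C2 and a carbon-carbon double bond between C7 and C6. N8, C2 and C7 each carry one hydrogen, whereas C6, at the far end of the chain, carries two amino groups and no hydrogen. The new bonds do not join the two chain ends: C6-C2 links C6 to the carbon two positions along the chain, and C7-N8 links N8 to the carbon two positions along from the opposite end. At the saddle point the reacting atoms C2, C6, C7 and N8 form a ring of four atoms. The product is a neutral bicycle in which two three-membered rings, the carbocycle of C2, C6 and C7 and the aziridine ring of C2, C7 and N8, share the bond between C2 and C7. C6 is now a saturated ring carbon bearing both amino groups, N8 is a ring nitrogen bearing one hydrogen, and C2 and C7 are bridgehead carbons bearing one hydrogen each. Gas phase, electronic energies, barriers from the minimum at the reactant end of the path; the geometries come from B3LYP-D3(BJ)/def2-SVP. 89.8 kcal/mol at B3LYP-D3(BJ)/def2-SVP, 88.2 kcal/mol at ωB97M-V/def2-TZVP: this step's barrier moves by -1.6 kcal/mol between the two. Eight of ten of the 91 steps of its class computed alike show a move between -6.6 kcal/mol and +1.3 kcal/mol, with a median of -2.8 kcal/mol: this step lies inside that span. A median move of -2.8 kcal/mol is less than the scatter around it: the allowance counts for more than the median; what carries over to a next step computed alike is the barrier at B3LYP-D3(BJ)/def2-SVP plus the class's median, with an allowance of 4.1 kcal/mol, as an estimate of the barrier at ωB97M-V/def2-TZVP: eight of ten or more of the counted steps lay inside. For this step the sum of 89.8 kcal/mol and the median is 87.0 kcal/mol; the barrier at ωB97M-V/def2-TZVP is 88.2 kcal/mol, 1.2 kcal/mol away, within the allowance; without the median the distance is 1.6 kcal/mol. This step is one of the 91 steps counted.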